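Which groups sit on the reacting atoms of `O=C1CC[N+:6](=[CH2:3])[N-:9]1.CCC[C:1]#[C:8]C>>CCC[C:1]1=[C:8](C)[N:9]2C(=O)CC[N:6]2[CH2:3]1`? The step drawn here, read from left to right, is a 1,3-dipolar cycloaddition of an azomethine imine to an alkyne.

In `[CH2:3]=[N+:6]1CCC(=O)[N-:9]1`, C3 is a methylene end, doubly bonded to N6, and N6 carries the positive charge. N9 carries the negative charge and is bonded to N6 and to a carbonyl carbon. N6 and N9 are neighbours in a five-membered ring, which two methylene groups and that carbonyl carbon complete. In `C[C:8]#[C:1]CCC`, C1 bears a propyl group and C8 a methyl group, and the two are joined by the triple bond.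

Which bonds change between these atoms? C3-C1 forms, joining the methylene end to the propyl-bearing alkyne carbon. N9-C8 forms, joining the anionic nitrogen to the methyl-bearing alkyne carbon. C3-N6 drops to a single bond, and C1-C8 drops to a double bond.

What is new in `CCC[C:1]1=[C:8](C)[N:9]2C(=O)CC[N:6]2[CH2:3]1`? A second five-membered ring, made up of C1, C8, N9, N6 and C3, shares N6 and N9 with the first. C3 is now a methylene group between N6 and C1, and both nitrogens are neutral.

Barriers from the separated molecules, in electronic energy, in the gas phase, on geometries optimised at B3LYP-D3(BJ)/def2-SVP. This step's barrier reads 6.0 kcal/mol at B3LYP-D3(BJ)/def2-SVP and 10.7 kcal/mol at ωB97M-V/def2-TZVP, a move by +4.7 kcal/mol. In its class 392 steps are computed alike, median move +5.2 kcal/mol; eight of ten moves range from +4.0 kcal/mol to +6.7 kcal/mol: this step lies inside that span. The barrier at ωB97M-V/def2-TZVP of a next step computed alike is estimated by its barrier at B3LYP-D3(BJ)/def2-SVP with the class's median added, give or take 1.5 kcal/mol: of the steps counted, eight of ten or more bear that out. The bare distance between this step's two barriers is 4.7 kcal/mol; with the median added the sum reads 11.2 kcal/mol and misses by 0.5 kcal/mol: within the allowance. The 392 steps counted do not include this step.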